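`c1ccc(O[CH2:3][C:7][Cl:5])cc1`

A phenoxy group sits on C3 and a chlorine, Cl5, sits on C7 in the step `c1ccc(O[CH2:3][C:7][Cl:5])cc1>>c1ccc(O/[CH:3]=[CH:7]/[Cl:5])cc1`. The step drawn here, read from left to right, is a 1,2-shift of hydrogen in a singlet carbene. The molecule on the left is chloro(phenoxymethyl)carbene: a phenyl ring carries an ether oxygen, that oxygen is bonded to the methylene carbon C3, and C3 is bonded to the carbene carbon C7. Besides the oxygen and C7, C3 holds two hydrogens; the one that moves is called H3. C7 holds two atoms, C3 and Cl5, and no hydrogen. The molecule on the right is a chlorovinyl phenyl ether, an isomer of the carbene. Its C3 carries the ether oxygen and one hydrogen, and its C7 carries Cl5 and the former H3. As drawn, the ether oxygen and Cl5 stand on opposite sides of the double bond, which makes this the trans alkene. On the product side H3-C7 is the new bond and H3-C3 is gone, so H3 passes from C3 to C7. C3-C7, a single bond on the left, rises to a double bond on the right. Electronic energies in the gas phase are used throughout; the two levels differ in how the energy is computed, not in the structures: the geometries are those of B3LYP-D3(BJ)/def2-SVP; each reaction energy is taken between the reactant and the product, each at its lowest located minimum. At M06-2X/def2-TZVP this step's reaction energy is -59.8 kcal/mol; at ωB97M-V/def2-TZVP it is -57.4 kcal/mol; the shift is +2.4 kcal/mol. For this class (117 counted steps), the median shift is +2.5 kcal/mol and eight of ten fall between +1.8 kcal/mol and +3.1 kcal/mol; this step is among those counted and lies inside that span. On a further step of the class, the estimate of the reaction energy at ωB97M-V/def2-TZVP is the value at M06-2X/def2-TZVP plus 2.5 kcal/mol, usually to within 0.7 kcal/mol, as far as that span reaches from the median; it is the shift's spread that the margin measures: how near either level comes to the true value is another matter. This step by the rule: -59.8 kcal/mol plus 2.5 kcal/mol comes to -57.3 kcal/mol, where ωB97M-V/def2-TZVP gives -57.4 kcal/mol, a gap of 0.1 kcal/mol, inside the margin.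

How often such an estimate holds was counted on some computed cases of the class; for further cases it may hold less often.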